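Which bonds change in the step `C[C:7](=[S:3])[O:2][c:6]1cccc(-c2c(F)c(F)c(F)c(F)c2F)c1>>C[C:7]([S:3][c:6]1cccc(-c2c(F)c(F)c(F)c(F)c2F)c1)=[O:2]`, and what does the calculation give for it?

C6-S3 has to form and C6-O2 has to break. The step drawn here, read from left to right, is a 1,3 shift of an aryl group from oxygen to sulfur in O-aryl thiono compounds.

The reactant `C[C:7](=[S:3])[O:2][c:6]1cccc(-c2c(F)c(F)c(F)c(F)c2F)c1` is a thiono ester of acetic acid and a substituted phenol. In it, C7 is a thiocarbonyl carbon: it carries a methyl group, a double bond to S3 and a single bond to O2. O2 links C7 to C6, a carbon of a benzene ring. S3 is bonded to C7 alone. Both ring neighbours of C6 carry hydrogen, and the pentafluorophenyl group stands meta to C6. The benzene ring has four hydrogens in all. The second ring is attached through one of its carbons, each of its five other carbons carries a fluorine, and it has no hydrogen.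

The product `C[C:7](=[O:2])[S:3][c:6]1cccc(-c2c(F)c(F)c(F)c(F)c2F)c1` is a thioester of acetic acid and the corresponding thiophenol. Here C7 is a carbonyl carbon, S3 links C7 to C6, and O2 is bonded to C7 alone. C7-S3 drops to a single bond, and O2-C7 rises to a double bond. Read along the bonds, the reactant has the sequence C6, O2, C7, S3, and the product has the sequence C6, S3, C7, O2. Reactant and product are isomers, and neither carries a formal charge.

The energies are electronic, in the gas phase; one set of geometries, optimised at B3LYP-D3(BJ)/def2-SVP, serves both levels; a reaction energy is the difference between the reactant and the product, each at its lowest located minimum. For this step the calculation gives a reaction energy of -11.1 kcal/mol at B3LYP-D3(BJ)/def2-SVP and of -12.0 kcal/mol at ωB97M-V/def2-TZVP; the shift is -0.9 kcal/mol. Within the class, over 253 counted steps, the shift has a median of -1.4 kcal/mol, eight of ten from -1.9 kcal/mol to -1.0 kcal/mol; this step is among those counted and lies over that span. With a further step of this class in hand, the reaction energy at ωB97M-V/def2-TZVP is estimated as the one at B3LYP-D3(BJ)/def2-SVP less 1.4 kcal/mol, allowing 0.5 kcal/mol, that span's farthest reach from its median; the margin is on the shift between the two levels alone, not on how accurate either level is. Applied to this step, the rule turns -11.1 kcal/mol into -12.5 kcal/mol (less 1.4 kcal/mol), against -12.0 kcal/mol at ωB97M-V/def2-TZVP; the difference, 0.5 kcal/mol, is inside the margin; if the 1.4 kcal/mol is left out, the gap comes to 0.9 kcal/mol; a step beyond the span's end nearer the median can still lie inside the margin, which is the span's longer side.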